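Look at the step on the board, and keep your eye on the labels: `C[C:2](=[O:4])[O:6][C@H:1](C(F)(F)F)[CH2:8]C#N>>C[C:2]([OH:4])=[O:6].N#C/[CH:8]=[CH:1]\C(F)(F)F`. The forecaster thought at once of one cyclic motion, in which O4 would reach over to H8 on C8 while C1-O6 would let go. The step drawn here, read from left to right, is an ester pyrolysis (syn elimination of an acid from a carboxylic or carbonic ester).

Read the drawing with me. C8 carries the cyano group and H8, C1 carries the trifluoromethyl group and O6, and O6 belongs to the ester group around C2. H8-O4 forms, while H8-C8 and C1-O6 break. C8-C1 rises to a double bond, O6-C2 rises to a double bond, and C2-O4 drops to a single bond. Now walk round the reacting atoms: H8, C8, C1, O6, C2, O4, and back to H8. They form a ring of six atoms.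

What would you make of that with no computer at hand? The forecaster reasoned that a cyclic process of this sort should need no outside base. It argued that the step would have to pay for stretching a carbon-oxygen bond and a carbon-hydrogen bond at once. Two substituents were expected to pull in opposite directions. The forecaster reasoned that the cyano group on C8 would make H8 acidic and would lower the barrier. The forecaster argued that the trifluoromethyl group on C1 would disfavour positive charge on that carbon, so the ester oxygen should leave with little cationic help. That should keep the stretch of C1-O6 moderate at the saddle point. The forecaster concluded that the barrier would land somewhat below that of the unsubstituted parent ester. It pictured H8 partway to O4 with a short forming distance, and it expected the overall position of the transition state to be central.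

Now open the calculation. The level is M06-2X/def2-TZVP//B3LYP-D3(BJ)/def2-SVP in the gas phase, the energies are given in electronic energy and a barrier is counted from the reactant at its lowest located minimum, unless something else is named. What do the surroundings do to the climb? Going from the gas phase to the SMD (solvation model based on density) continuum model of acetonitrile at B3LYP-D3(BJ)/def2-SVP, in electronic energy, lowers the barrier, counted from the reactant at its lowest located minimum, by 2.2 kcal/mol. Take a second surrounding medium. Going from the gas phase to the SMD (solvation model based on density) continuum model of toluene at B3LYP-D3(BJ)/def2-SVP, in electronic energy, moves the barrier, counted from the reactant at its lowest located minimum, by 0.9 kcal/mol: the two values count as about the same. And how high is the barrier itself, method by method? With the saddle point and the minima on both sides kept as optimised at B3LYP-D3(BJ)/def2-SVP, the barrier in electronic energy above the reactant at its lowest located minimum in the gas phase comes to 44.9 kcal/mol at B3LYP-D3(BJ)/def2-SVP, 45.5 kcal/mol at B3LYP-D3(BJ)/def2-TZVP, 49.9 kcal/mol at M06-2X/6-311+G(d,p), 49.2 kcal/mol at ωB97X-D/def2-TZVP and 49.8 kcal/mol at M06-2X/def2-TZVP. The blind forecast of 44.0 kcal/mol for the barrier in electronic energy above the reactant at its lowest located minimum at M06-2X/def2-TZVP//B3LYP-D3(BJ)/def2-SVP in the gas phase proved 5.8 kcal/mol too low. For the step as a whole, you get a reaction energy that comes to 21.0 kcal/mol between the separate, relaxed molecules of the two sides, in electronic energy at M06-2X/def2-TZVP//B3LYP-D3(BJ)/def2-SVP in the gas phase.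

Let us go to the geometry, one bond at a time. Where does H8 stand relative to its new partner? Compare H8-O4 at 0.98 Å at the product end of the path with H8-O4 at 1.12 Å at the transition state. The forecast of 1.25 Å for H8-O4 proved 0.13 Å too long. What of the bond that H8 is leaving? Compare H8-C8 at 1.10 Å at the reactant end of the path with H8-C8 at 1.52 Å at the transition state. The carbon-oxygen bond comes next, and you set C1-O6 at 1.42 Å at the reactant end of the path beside C1-O6 at 1.74 Å at the transition state. The forecast of 1.95 Å for C1-O6 proved 0.21 Å too long.

How do the electrons look at this point? By bond order is meant the Wiberg bond order in the IAO basis, by charge the IAO charge, at B3LYP-D3(BJ)/def2-SVP. Around the ring you find C8-C1 with a bond order of 1.24 at the transition state, O6-C2 with a bond order of 1.41 and C2-O4 with a bond order of 1.40. What does the migrating atom carry? Set a charge of 0.19 e on H8 at the reactant end of the path beside a charge of 0.32 e on H8 at the transition state. On its old partner, the calculation has a charge of -0.29 e on C8 at the reactant end of the path and a charge of -0.42 e on C8 at the transition state.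

Finally, what does the whole path look like? Along the path the bonds change in one stage. And how far has each bond come? H8-O4 has covered 66% of the way to its product bond order at the transition state, and H8-C8 has covered 68% of the way to its product bond order. For the carbon-oxygen bond, C1-O6 has covered 42% of the way to its product bond order. On average the three forming and breaking bonds stand at 59% of their change in bond order. The blind forecast that the transition state would be central holds: the transition state is central.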